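`C[C:2](C)=[N+:5]=[N-:8].c1cc([C:6]#[CH:4])co1`

Start with the ring and take nothing in it on trust: five atoms, C2, N5 and N8 from one partner, C4 and C6 from the other. Drawn out, the step is `C[C:2](C)=[N+:5]=[N-:8].c1cc([C:6]#[CH:4])co1>>C[C:2]1(C)[N:5]=[N:8][CH:4]=[C:6]1c1ccoc1`. The step drawn here, read from left to right, is a 1,3-dipolar cycloaddition of a diazo compound to an alkyne.

Read the drawing atom by atom. C2 carries two methyl groups and a double bond to N5; N5 bears the formal positive charge and N8, at the end of the chain, the formal negative one. C6 carries the furan ring, and C4 is the alkyne carbon that bears hydrogen. Two bonds form: C2-C6 and N8-C4. Those two close the ring. C2-N5 drops to a single bond and C6-C4 drops to a double bond. In the product C2 has four neighbours, the two methyl carbons, N5 and C6, and N5 and N8 are joined by a double bond with their formal charges gone. C4 keeps its hydrogen, and C6 keeps the furan ring, none of whose atoms bears a label.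

A drawing tells what is joined to what. Energies and distances have to come from the calculation, and each term needs pinning down before a number is trusted: energies are given in electronic energy at B3LYP-D3(BJ)/def2-SVP in the gas phase and a barrier is counted from the complex of the two partners, unless something else is named. The same care goes for bonds: the bond orders are of Wiberg's kind, in the IAO basis.

What separates C2 from C6, and N8 from C4, at a point on the climb? In the calculation, the point at 24% of the stretch of the path in which the bonds change has an electronic energy at B3LYP-D3(BJ)/def2-SVP in the gas phase of 15.1 kcal/mol above the complex of the two partners, with 2.43 Å for C2-C6 (bond order 0.18), 2.28 Å for N8-C4 (0.22).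

Where, then, does the transition state lie on that stretch? The transition state comes at 32% of the stretch of the path in which the bonds change.

How high is that transition state, and what does a second method make of it? The calculation gives a 15.7 kcal/mol barrier in electronic energy above the complex of the two partners at B3LYP-D3(BJ)/def2-SVP in the gas phase. Beside it stands a 17.0 kcal/mol barrier in electronic energy above the complex of the two partners at ωB97M-V/def2-TZVP//B3LYP-D3(BJ)/def2-SVP in the gas phase.

How far have C2-C6 and N8-C4 come at the transition state, on a measure of bond order? The two forming bonds have made 26% of their change in bond order at the transition state, on average: by that measure (under 40% early, over 60% late) it is early; where it lies on the way, in per cent of the stretch, is another measure.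

Do C2-C6 and N8-C4 reach the bond order of a single bond near the close of the stretch? On the computed path, the point at 98% of the stretch of the path in which the bonds change has an electronic energy at B3LYP-D3(BJ)/def2-SVP in the gas phase of 40.4 kcal/mol below the complex of the two partners, with 1.58 Å for C2-C6 (bond order 0.94), 1.49 Å for N8-C4 (1.05).

Yet at 98% of that stretch the path is not yet at its end: the energy there lies 10.2 kcal/mol above the minimum at the product end of the path. The step as a whole comes to a reaction energy of -50.6 kcal/mol in electronic energy between the minima at the two ends of the path at B3LYP-D3(BJ)/def2-SVP in the gas phase.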